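Straight off the drawing `C/[C:6](=[CH:2]/[C:5](c1ccccn1)=[O:4])[O:3][SiH:7](C)C>>C[C:6](/[CH:2]=[C:5](/c1ccccn1)[O:4][SiH:7](C)C)=[O:3]`: a methyl group sits on C6, a pyridine ring on C5, and a silyl group on O3. The step drawn here, read from left to right, is a 1,5-shift of a silyl group between the two oxygens of a silyl enol ether of a 1,3-dicarbonyl compound.

Reactant, walking along the chain. C6 carries the methyl group, has a double bond to C2 and a single bond to O3. C2 bears one hydrogen and links C6 to C5. C5 carries the pyridine ring, joined through the ring carbon next to the ring nitrogen, and has a double bond to O4, so that end of the chain is a ketone. O3 links C6 to Si7. Si7 bears one hydrogen and two methyl groups, and its fourth bond is the one to O3. The reacting atoms are therefore O3, C6, C2, C5, O4 and Si7; the methyl end and the pyridine end of the chain are different, so the two sides of the shift are different too.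

Now the changes, six bonds in all. O3-Si7 breaks and O4-Si7 forms, so the silyl group, with its hydrogen and two methyl groups as drawn, ends up on O4. The other four bonds stay in place and change order. C6-O3 rises to a double bond, which makes C6 the carbon of a methyl ketone. C2-C6 drops to a single bond. C5-C2 rises to a double bond, and O4-C5 drops to a single bond, which leaves C5 bearing the pyridine ring and the silylated oxygen O4. No bond of the pyridine ring is among the six.

Barriers from the reactant at its lowest located minimum, in electronic energy, in the gas phase, on geometries optimised at B3LYP-D3(BJ)/def2-SVP. The barrier of this step: 6.9 kcal/mol at B3LYP-D3(BJ)/def2-SVP; 7.5 kcal/mol at B3LYP-D3(BJ)/def2-TZVP; the move, +0.6 kcal/mol. Over 49 steps of the class, computed alike, that change has a median of +0.8 kcal/mol; its middle eight tenths run from +0.2 kcal/mol to +1.5 kcal/mol: this step lies inside that span. In eight of ten or more of these steps the class's median, added to the barrier at B3LYP-D3(BJ)/def2-SVP, gave the barrier at B3LYP-D3(BJ)/def2-TZVP to within 0.7 kcal/mol: on a next step of the class computed alike allow for that much. For this step too the sum came within the allowance: 7.7 kcal/mol, 0.2 kcal/mol from its barrier at B3LYP-D3(BJ)/def2-TZVP.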